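Let us start with what is drawn. In `CC(=O)Oc1c[c:8]([O:2][CH2:6][CH:4]=[CH2:1])[cH:3][cH:7][cH:11]1` the ether oxygen O2 sits on ring carbon C8 and carries an allyl chain, C6 then C4 then the terminal C1. The ring carbon C3 stands next to C8 and bears a hydrogen. An acetate ester group hangs on the ring carbon across from C3. For the product `CC(=O)OC1=C[C:8](=[O:2])[C@H:3]([CH2:1][CH:4]=[CH2:6])[CH:7]=[CH:11]1` we need C3-C1 to form and O2-C6 to break. C8-O2 rises to a double bond, C6-C4 rises to a double bond, and C4-C1 drops to a single bond. The atoms C3, C8, O2, C6, C4 and C1 make up the ring at the saddle point, and its shape is a chair.

What would one anticipate without a computer? The forecaster reasoned that the benzene ring gives up its special stabilisation in this step, and that the new carbonyl group should repay only part of that. It reasoned that this cost should push the climb above that of a plain allyl vinyl ether. The forecaster thought that the ester oxygen would donate into the new enone and stabilise the dienone, and that some of this help should already be felt at the saddle point. The forecaster concluded that the step should be eased somewhat and should release energy.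

Now we need a convention: barriers are counted from the reactant at its lowest located minimum; unless something else is named they are given in electronic energy, in the gas phase, at ωB97M-V/def2-TZVP//B3LYP-D3(BJ)/def2-SVP. For our saddle point the calculation gives a barrier of 38.4 kcal/mol in electronic energy above the reactant at its lowest located minimum at ωB97M-V/def2-TZVP//B3LYP-D3(BJ)/def2-SVP in the gas phase. On the height of the climb, the blind forecast of 31.0 kcal/mol for the barrier in electronic energy above the reactant at its lowest located minimum at ωB97M-V/def2-TZVP//B3LYP-D3(BJ)/def2-SVP in the gas phase lies 7.4 kcal/mol under the calculated value. Across the step we find a reaction energy in electronic energy between the separate, relaxed molecules of the two sides at ωB97M-V/def2-TZVP//B3LYP-D3(BJ)/def2-SVP in the gas phase that comes to 7.6 kcal/mol. The blind forecast of -5.0 kcal/mol for the reaction energy in electronic energy between the separate, relaxed molecules of the two sides at ωB97M-V/def2-TZVP//B3LYP-D3(BJ)/def2-SVP in the gas phase lies 12.6 kcal/mol under the calculated value.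

The same saddle point carries several numbers on our board: keeping the structures of the saddle point and of the minima on both sides as B3LYP-D3(BJ)/def2-SVP gave them, the barrier in electronic energy above the reactant at its lowest located minimum in the gas phase is 34.2 kcal/mol at B3LYP-D3(BJ)/def2-SVP, 31.1 kcal/mol at B3LYP-D3(BJ)/def2-TZVP, 40.0 kcal/mol at M06-2X/def2-TZVP, 34.7 kcal/mol at PBE0-D3(BJ)/def2-TZVP and 38.4 kcal/mol at ωB97M-V/def2-TZVP. Taking the shifts one by one, set against B3LYP-D3(BJ)/def2-SVP, B3LYP-D3(BJ)/def2-TZVP//B3LYP-D3(BJ)/def2-SVP lowers the barrier, counted from the reactant at its lowest located minimum, by 3.1 kcal/mol, both in electronic energy in the gas phase. With the next functional, set against B3LYP-D3(BJ)/def2-SVP, M06-2X/def2-TZVP//B3LYP-D3(BJ)/def2-SVP raises the barrier, counted from the reactant at its lowest located minimum, by 5.8 kcal/mol, both in electronic energy in the gas phase. And for the remaining one, set against B3LYP-D3(BJ)/def2-SVP, PBE0-D3(BJ)/def2-TZVP//B3LYP-D3(BJ)/def2-SVP moves the barrier, counted from the reactant at its lowest located minimum, by 0.4 kcal/mol, which counts as about the same, both in electronic energy in the gas phase.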